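I begin with what is drawn. One reactant is `[O:8]=[CH2:9]`, a carbonyl group whose carbon C9 bears two hydrogens. The other is `[H]/N=[C:2](\[OH:5])[CH3:1]`. Its central carbon C2 carries three things: a methyl group at C1, a hydroxyl group at O5 with the hydrogen H5, and a doubly bonded nitrogen with one hydrogen. Every atom that reacts is C2 itself, a neighbour of C2, H5, or one of the two atoms of the carbonyl partner.

Two ways are drawn from this pair. I take channel 1 as `[O:8]=[CH2:9].[H]/N=[C:2](\[OH:5])[CH3:1]>>[OH:8][CH2:9][CH3:1].N=[C:2]=[O:5]`. C9-C1 forms and O8-H5 forms. C1-C2 breaks and H5-O5 breaks. The six reacting atoms make a ring of six at the transition state. The products are `CCO` and `N=C=O`.

I take channel 2 as `[O:8]=[CH2:9].[H]/N=[C:2](/C)[OH:5]>>[H]/N=[C:2](/C)[O:8][CH2:9][OH:5]`. C9-O5 forms and C2-O8 forms, while C2-O5 breaks. The methyl group stays on C2 on both sides. The reacting atoms make a ring of four, and the product is one molecule, `[H]/N=C(/C)OCO`.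

What would one expect from the structures alone? The forecaster reasoned that a methyl group should be a poor migrating group, with no lone pair and no pi system to support it between two carbons. It reasoned that the old bond to the methyl carbon would have to be largely broken before the new one could form. For the other channel the forecaster argued that both new bonds would come from lone pairs of oxygen given to electrophilic carbons, and that the electrons of the breaking bond would stay on oxygen. The forecaster thought that the small ring would cost something but that the flow of charge would be coherent. The forecaster expected that channel 2 would have the lower barrier by a clear gap.

Now the saddle points, one at a time. I need one definition: by bond order is meant the Wiberg bond order in the IAO basis, at B3LYP-D3(BJ)/def2-SVP on the data set's geometries. For the six-membered ring the calculation gives C9-C1 at 2.08 Å and O8-H5 at 1.03 Å and C1-C2 at 1.84 Å and H5-O5 at 1.52 Å at the transition state of channel 1. On the hydrogen against the carbon: at the transition state of channel 1, C9-C1 is less advanced than O8-H5, and H5-O5 is further along than C1-C2 at the transition state of channel 1. On the two bonds of the methyl carbon: at the transition state of channel 1, C1-C2 and C9-C1 are about equally far along. So the forecaster's guess that the old bond would be largely broken before the new one could form does not hold. On the whole set: the four forming and breaking bonds have made 59% of their change in bond order on average at the transition state of channel 1.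

I turn to the four-membered ring. There the calculation gives C9-O5 at 1.65 Å and C2-O8 at 2.13 Å and C2-O5 at 1.91 Å at the transition state of channel 2. On the two new bonds: C9-O5 is further along than C2-O8 at the transition state of channel 2. On the two bonds at C2: C2-O5 is further along than C2-O8 at the transition state of channel 2. On the whole set: the three forming and breaking bonds have made 49% of their change in bond order on average at the transition state of channel 2. I set the two saddle points side by side, and the calculation finds that the transition state is central in both channels. On how evenly the bonds change, the synchronicity at the transition state of channel 2, 0.74, is smaller than that at the transition state of channel 1, 0.82.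

Now I need energies, and a convention with them: what follows is electronic energy at B3LYP-D3/TZVP in the gas phase wherever nothing else is named, with each barrier counted from the separate reactants, each as the data set optimised it on its own. The energies are the RGD1 data set's own, at B3LYP-D3/TZVP; the set assigned each saddle point to its reaction with a trained classifier and reports no path followed from any of them at a DFT level; bond orders and charges are ours, at B3LYP-D3(BJ)/def2-SVP on the data set's geometries. I check the two product sides, where the calculation finds that the reaction energy in electronic energy at B3LYP-D3/TZVP in the gas phase (between the molecules of the two sides, each as the data set optimised it on its own) on channel 1, -14.6 kcal/mol, is higher than that on channel 2, -15.7 kcal/mol.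

How high are the two barriers? On that question, the blind forecast that channel 2 would have the lower barrier holds: the barrier in electronic energy at B3LYP-D3/TZVP in the gas phase (above the separate reactants, each as the data set optimised it on its own) on channel 2, 49.7 kcal/mol, is lower than that on channel 1, 59.8 kcal/mol. The calculation finds that the barrier in electronic energy at B3LYP-D3/TZVP in the gas phase (above the separate reactants, each as the data set optimised it on its own) of channel 2 lies 10.1 kcal/mol below that of channel 1. On the verdict between the two: channel 2 is favoured over channel 1, of the channels that the data set holds from this reactant. On the size of the gap: the blind forecast of 18.0 kcal/mol for the gap by which channel 2 would lie below the other, both barriers taken in electronic energy at B3LYP-D3/TZVP in the gas phase (above the separate reactants, each as the data set optimised it on its own), came out 7.9 kcal/mol too large.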